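Start with the bonds in this step: `[O-][N+:2]([O-])=[C:5]1CCCC1.CC(C)(F)[CH:7]=[O:6]>>CC(C)(F)[C@H:7]([C:5]1([N+:2](=O)[O-])CCCC1)[O-:6]`. C5-C7 is the new bond. C5-N2 drops to a single bond, C7-O6 drops to a single bond, and the bond from N2 to one of its oxygens rises to a double bond. The step drawn here, read from left to right, is an addition of a nitronate to an aldehyde, the carbon-carbon step of the Henry reaction. Partner A is `[O-][N+:2]([O-])=[C:5]1CCCC1`, which bears N2 and C5, and partner B is `CC(C)(F)[CH:7]=[O:6]`, which bears O6 and C7.

What sits around the reacting atoms? On the left, C5 is bonded to N2, and N2 carries two oxygens, with a formal positive charge on the nitrogen and a negative charge on each oxygen. Partner A also holds a five-membered carbon ring. C5 is a member of that ring, with two ring carbons as neighbours. In partner B, C7 carries one hydrogen, O6 and a carbon that bears fluorine and two methyl groups. On the right, O6 carries a negative formal charge, and C5 keeps N2 as a neighbour.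

Three questions are open. Which partner hands electrons to the other? How far has C5-C7 come at the saddle point? How high is the climb?

Take the electrons. Look at the frontier orbitals: the gap from the HOMO of partner A to the LUMO of partner B at B3LYP-D3(BJ)/ma-def2-SVP (with p functions on hydrogen), 3.4 eV, is smaller than the gap from the HOMO of partner B to the LUMO of partner A at B3LYP-D3(BJ)/ma-def2-SVP (with p functions on hydrogen), 8.0 eV. By bond order is meant the Wiberg bond order in the IAO basis, by charge the IAO charge, at B3LYP-D3(BJ)/ma-def2-SVP (with p functions on hydrogen). What moves along the path? Partner A has given up 0.51 e of charge at the transition state.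

Now the new bond. The optimised saddle point has C5-C7 measuring 1.99 Å at the transition state, and the path closes with C5-C7 measuring 1.68 Å at the product end of the path. What about the bond orders at the saddle point? The structure shows C5-C7 with a bond order of 0.50 at the transition state, C5-N2 with a bond order of 1.10 and C7-O6 with a bond order of 1.44. Take the forming bond on its own: C5-C7 has covered 63% of the way to its product bond order. Where on the path does that place the saddle point? This is a late transition state. The path has a single stage.

How high, then? What follows is free energy (harmonic, 1 M) at ωB97M-V/def2-TZVP on geometries from B3LYP-D3(BJ)/ma-def2-SVP (with p functions on hydrogen) in a conductor-like polarizable continuum model of dimethyl sulfoxide, with each barrier counted from the complex of the two partners, wherever nothing else is named; the geometries were optimised in that medium too. The climb comes out as a 10.7 kcal/mol barrier at ωB97M-V/def2-TZVP//B3LYP-D3(BJ)/ma-def2-SVP (with p functions on hydrogen) in a conductor-like polarizable continuum model of dimethyl sulfoxide, in free energy (harmonic, 1 M), above the complex of the two partners. And where does the step end? It ends with a reaction energy of 7.0 kcal/mol at ωB97M-V/def2-TZVP//B3LYP-D3(BJ)/ma-def2-SVP (with p functions on hydrogen) in a conductor-like polarizable continuum model of dimethyl sulfoxide, in free energy (harmonic, 1 M), between the minima at the two ends of the path.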